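Notes to self, starting at the reactant end with both partners still intact. One partner is `Clc1cccc([C:6]#[N+:5][O-:3])c1`: a chlorophenyl ring carrying the carbon C6, which is drawn with a triple bond to the positively charged N5, which in turn holds the negatively charged O3. The other partner is `COC(=O)[C:4]#[C:9]C(F)(F)F`: an alkyne C4-C9, with the methyl ester group on C4 and the trifluoromethyl group on C9. The product is `COC(=O)[c:4]1[o:3][n:5][c:6](-c2cccc(Cl)c2)[c:9]1C(F)(F)F`, a ring of five atoms in which O3, N5, C6, C9 and C4 are all members.

Reading the drawings against each other: C6-C9 forms and O3-C4 forms. That puts the aryl-bearing carbon next to the carbon with the trifluoromethyl group, and the oxygen on the carbon with the ester group. Inside the two partners, C6-N5 and C9-C4 are drawn as triple bonds at the start and are ring bonds in the product. The reacting atoms close a ring of five atoms at the transition state.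

Questions to carry along the path. How high is the barrier? Where on the path does the transition state lie? How far have the two new bonds come at each stop? Does the path have an intermediate anywhere?

Conventions, so I do not mix things up later: what follows is electronic energy at B3LYP-D3(BJ)/def2-SVP in the gas phase wherever nothing else is named, with each barrier counted from the complex of the two partners. Also, the bond orders are of Wiberg's kind, in the IAO basis.

Stop one, close to the reactant end, where the things to look at are the two gaps between the partners. In the calculation, at 3% of the stretch of the path in which the bonds change the electronic energy at B3LYP-D3(BJ)/def2-SVP in the gas phase is 12.4 kcal/mol above the complex of the two partners, with C6-C9 at 2.54 Å (bond order 0.07), O3-C4 at 2.50 Å (0.07).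

Next, the top of the profile. The computed path answers the question of where it is: the transition state lies at 29% of the stretch of the path in which the bonds change. Looking at the same two contacts there, at 29% of the stretch of the path in which the bonds change the electronic energy at B3LYP-D3(BJ)/def2-SVP in the gas phase is 16.3 kcal/mol above the complex of the two partners, with C6-C9 at 2.22 Å (bond order 0.26), O3-C4 at 2.28 Å (0.20). As for the character of this saddle point, judged by how far the bond changes have come, the transition state is early.

Its height is a 16.3 kcal/mol barrier in electronic energy above the complex of the two partners at B3LYP-D3(BJ)/def2-SVP in the gas phase. A single point on the same geometry comes out as a 16.9 kcal/mol barrier in electronic energy above the complex of the two partners at ωB97M-V/def2-TZVP//B3LYP-D3(BJ)/def2-SVP in the gas phase.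

Now the progress of each new bond, taken one by one. For the carbon-carbon contact, C6-C9 is half changed at 50% of the stretch of the path in which the bonds change. For the oxygen-carbon contact, O3-C4 is half changed at 61% of that stretch.

On the question of an intermediate, the path runs in one stage.

Final stop, near the product end, where the ring is what to look at and the two new bonds can be checked against ordinary single-bond values. Here at 96% of the stretch of the path in which the bonds change the electronic energy at B3LYP-D3(BJ)/def2-SVP in the gas phase is 46.1 kcal/mol below the complex of the two partners, with C6-C9 at 1.51 Å (bond order 1.13), O3-C4 at 1.47 Å (1.05).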